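Question: how high is the barrier when `N#C[C:5]#[N+:6][O-:3]` adds to `[CH2:9]=[C:2](OC(C)=O)C(=O)OC` to give `COC(=O)[C@]1(OC(C)=O)CON=C1C#N`, and which numbers can carry that name?

Start with the groups as drawn. C5 of the nitrile oxide carries a cyano group and is joined to N6, which bears the formal positive charge; O3 bears the negative one. In the alkene, C2 carries a methyl ester group and an acetoxy group, while C9 is a plain methylene end. C5-C2 forms and O3-C9 forms, so a ring closes. The reacting atoms make a ring of five atoms at the saddle point, where the methyl ester's carbonyl group is s-cis to the reacting C2-C9 double bond.

The forecaster reasoned that the cyano group makes the dipole strongly electrophilic. It thought that the ester and the oxygen substituent on C2 leave the alkene moderately polarised. The forecaster argued that the two groups on C2 would make the climb somewhat greater than for a plain terminal alkene. For the reaction energy it reasoned that two pi bonds are exchanged for two sigma bonds and a stable ring, and that the dipole's charge separation is relieved. The forecaster expected the quaternary centre and the lost conjugation of the ester to temper the gain.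

A convention comes before any energy: what follows is electronic energy at ωB97M-V/def2-TZVP on geometries from B3LYP-D3(BJ)/def2-SVP in the gas phase wherever nothing else is named, with each barrier counted from the separated molecules. For this saddle point the calculation gives a barrier of 13.8 kcal/mol in electronic energy above the separated molecules at ωB97M-V/def2-TZVP//B3LYP-D3(BJ)/def2-SVP in the gas phase. The blind forecast of 13.5 kcal/mol for the barrier in electronic energy above the separated molecules at ωB97M-V/def2-TZVP//B3LYP-D3(BJ)/def2-SVP in the gas phase lies 0.3 kcal/mol under the calculated value and counts as a hit. The product side stands at a reaction energy of -49.7 kcal/mol in electronic energy between the separate, relaxed molecules of the two sides at ωB97M-V/def2-TZVP//B3LYP-D3(BJ)/def2-SVP in the gas phase. On that quantity, the blind forecast of -42.0 kcal/mol for the reaction energy in electronic energy between the separate, relaxed molecules of the two sides at ωB97M-V/def2-TZVP//B3LYP-D3(BJ)/def2-SVP in the gas phase lies 7.7 kcal/mol over the calculated value.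

Now the kind of energy. With zero-point energy included, the same saddle point shows a barrier of 13.7 kcal/mol in electronic energy with zero-point energy above the separated molecules at ωB97M-V/def2-TZVP//B3LYP-D3(BJ)/def2-SVP in the gas phase. The enthalpy of activation is the difference between saddle point and reactants once zero-point and thermal energy and the pressure-volume term are added to the electronic energy. Here it appears as a barrier of 13.3 kcal/mol in enthalpy above the separated molecules at ωB97M-V/def2-TZVP//B3LYP-D3(BJ)/def2-SVP in the gas phase. The next kind yields a barrier of 24.8 kcal/mol in free energy (harmonic, 1 atm) above the separated molecules at ωB97M-V/def2-TZVP//B3LYP-D3(BJ)/def2-SVP in the gas phase. On this change of kind, going from electronic energy to free energy (harmonic, 1 atm) at B3LYP-D3(BJ)/def2-SVP in the gas phase raises the barrier, counted from the separated molecules, by 11.0 kcal/mol. Treating the low modes differently leads to a barrier of 25.7 kcal/mol in free energy (low modes after Grimme, 1 atm) above the separated molecules at ωB97M-V/def2-TZVP//B3LYP-D3(BJ)/def2-SVP in the gas phase. Changing the standard state as well leaves a barrier of 23.8 kcal/mol in free energy (low modes after Grimme, 1 M) above the separated molecules at ωB97M-V/def2-TZVP//B3LYP-D3(BJ)/def2-SVP in the gas phase.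

Next the level of theory: on the geometries optimised at B3LYP-D3(BJ)/def2-SVP, the saddle point's and those of the minima on both sides, the barrier in electronic energy above the separated molecules in the gas phase comes to 10.5 kcal/mol at B3LYP-D3(BJ)/def2-SVP, 16.1 kcal/mol at B3LYP/6-31G(d), 8.3 kcal/mol at B3LYP-D3(BJ)/6-31G(d), 17.0 kcal/mol at ωB97X-D/def2-TZVP and 13.8 kcal/mol at ωB97M-V/def2-TZVP. Against the geometry's own level, going from B3LYP-D3(BJ)/def2-SVP to B3LYP/6-31G(d)//B3LYP-D3(BJ)/def2-SVP, in electronic energy in the gas phase, raises the barrier, counted from the separated molecules, by 5.7 kcal/mol. Likewise, going from B3LYP-D3(BJ)/def2-SVP to B3LYP-D3(BJ)/6-31G(d)//B3LYP-D3(BJ)/def2-SVP, in electronic energy in the gas phase, lowers the barrier, counted from the separated molecules, by 2.2 kcal/mol. Finally, going from B3LYP-D3(BJ)/def2-SVP to ωB97X-D/def2-TZVP//B3LYP-D3(BJ)/def2-SVP, in electronic energy in the gas phase, raises the barrier, counted from the separated molecules, by 6.6 kcal/mol.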